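`C(Nc1c(cc(cc1)CCC[N:2](CC)C)N1CCCCC1)(=O)c1oc(C#N)cc1.[CH3:3][Cl:9]`

A: The bonds at stake are N2-C3 and C3-Cl9, and the step as drawn is `C(Nc1c(cc(cc1)CCC[N:2](CC)C)N1CCCCC1)(=O)c1oc(C#N)cc1.[CH3:3][Cl:9]>>C(Nc1c(N2CCCCC2)cc(CCC[N+:2](C)([CH3:3])CC)cc1)(=O)c1ccc(o1)C#N.[Cl-:9]`. N2-C3 forms and C3-Cl9 breaks. In the substrate N2 carries an ethyl group, a methyl group and a propyl chain that runs to the benzene ring. C3 is the carbon of the chloromethane. In the product N2 bears four carbons and a formal positive charge, and Cl9 stands alone as chloride.

B: And the other nitrogens of the substrate?

A: Those in the amide, the cyano group and the six-membered ring keep their bonds. The change drawn is a halide displacement at carbon by a tertiary amine.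

B: How high does the saddle point stand, then? And does one number serve, or does it change with the kind of energy and with the zero?

A: Several numbers belong to this one saddle point. The scale is gas-phase electronic energy, from the isolated molecules, unless noted. Energies and coordinates come from OrbMol v2, a neural network potential. The calculation arrives at a barrier that comes to 26.0 kcal/mol above the isolated molecules, in electronic energy. A single initial conformer stands behind the barrier.

B: That is bare electronic energy. What comes with free energy?

A: The barrier from the separated molecules rises by 13.1 kcal/mol when free energy (298 K, 1 atm, low modes treated after Grimme) takes the place of electronic energy. The saddle point now has a barrier that comes to 39.1 kcal/mol above the separate molecules, in free energy.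

B: What does the treatment of the low modes do?

A: Each vibration's entropy is placed between that of a harmonic oscillator and that of a free rotor, the softer vibrations closer to the rotor, while zero-point energy and enthalpy stay harmonic.

B: From where else can the count run, beside the isolated molecules?

A: The calculation shows a second zero. The saddle point also carries a barrier that comes to 28.8 kcal/mol above the complex of both partners, in electronic energy. Counting from the complex of the two partners instead of the separate molecules adds 2.8 kcal/mol to the electronic barrier.

B: And the free energy on that second zero?

A: There the saddle point has a barrier that comes to 32.2 kcal/mol above the complex of the two partners, in free energy. The potential was fitted to ωB97M-V with def2-TZVPD.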